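`C[C:2]#[N+:3][S-:7].C[C:9](c1ncco1)=[O:6]`

Two new bonds have to be made, C2-O6 and S7-C9, in the reaction `C[C:2]#[N+:3][S-:7].C[C:9](c1ncco1)=[O:6]>>C[C:2]1=[N:3][S:7][C@@:9](C)(c2ncco2)[O:6]1`. Nothing has to be broken outright: O6-C9 drops to a single bond, and C2-N3, drawn triple on the left, is drawn double on the right. Every atom of the two partners reappears in the product. In `C[C:2]#[N+:3][S-:7]` the formal positive charge stands on N3 and the formal negative charge on S7, while C2 carries a methyl group. In `C[C:9](c1ncco1)=[O:6]` C9 is the carbonyl carbon, bonded to O6, to a methyl group and to the oxazole ring. The oxazole ring holds a further nitrogen and a further oxygen, which carry no labels and take no part in the drawn change. C2 ends up bonded to O6 and S7 to C9, and the formal charges on N3 and S7 are gone in `C[C:2]1=[N:3][S:7][C@@:9](C)(c2ncco2)[O:6]1`. The new ring runs through C2, N3, S7, C9 and O6. The product as drawn holds a five-membered ring. C9 ends up with four different substituents: S7, O6, a methyl group and the oxazole ring.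

The step drawn here, read from left to right, is a 1,3-dipolar cycloaddition of a nitrile sulfide to a carbonyl group. Throughout, energies are given in electronic energy at B3LYP-D3(BJ)/def2-SVP in the gas phase, unless something else is named, and a barrier is counted from the complex of the two partners. In addition, by bond order is meant the Wiberg bond order in the IAO basis. What has to be settled is where the transition state lies on the path, how high it stands and how much of the bond change has taken place there.

How far apart do C2 and O6, and S7 and C9, stand near the start of the stretch in which the bonds change, and what is the energy there? 1% into the stretch of the path in which the bonds change, the electronic energy at B3LYP-D3(BJ)/def2-SVP in the gas phase stands at 4.1 kcal/mol above the complex of the two partners; C2-O6 is 2.47 Å long (bond order 0.03), S7-C9 is 2.95 Å long (0.07). Where on the path does the transition state lie? The transition state comes at 43% of the stretch of the path in which the bonds change. How high does it stand above the complex of the two partners? The climb comes out as a 12.4 kcal/mol barrier in electronic energy above the complex of the two partners at B3LYP-D3(BJ)/def2-SVP in the gas phase. Beside it the calculation gives a 13.5 kcal/mol barrier in electronic energy above the complex of the two partners at ωB97M-V/def2-TZVP//B3LYP-D3(BJ)/def2-SVP in the gas phase. How far have the two forming bonds changed in bond order at that point? The two forming bonds have made 34% of their change in bond order at the transition state, on average: by that measure (under 40% early, over 60% late) it is early; where it lies on the way, in per cent of the stretch, is another measure. Along the path the bonds change in one stage.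

The pairs C2 with O6 and S7 with C9 come up again at another point: 76% into the stretch of the path in which the bonds change, the electronic energy at B3LYP-D3(BJ)/def2-SVP in the gas phase stands at 3.1 kcal/mol below the complex of the two partners; C2-O6 is 1.45 Å long (bond order 0.90), S7-C9 is 2.36 Å long (0.63). At 76% of that stretch the path is not yet at its end: the energy there lies 15.4 kcal/mol above the minimum at the product end of the path. The calculation gives a -18.5 kcal/mol reaction energy in electronic energy between the minima at the two ends of the path at B3LYP-D3(BJ)/def2-SVP in the gas phase. On the same geometries the more reliable ωB97M-V/def2-TZVP gives this step a reaction energy of -28.2 kcal/mol.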